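`COC(=O)[C:2]1=[C:6](c2ccc(C#N)cc2)[C@H:1]2O[C@@H:9]1[CH:5]=[CH:4]2`

The ester group sits on C2 and a para-cyanophenyl ring sits on C6 in the reaction as drawn, `COC(=O)[C:2]1=[C:6](c2ccc(C#N)cc2)[C@H:1]2O[C@@H:9]1[CH:5]=[CH:4]2>>COC(=O)[c:2]1[c:6](-c2ccc(C#N)cc2)[cH:1]o[cH:9]1.[CH:4]#[CH:5]`. As drawn, from left to right, this step is a retro-Diels-Alder loss of an alkyne from a 7-oxanorbornadiene to a furan. C2 and C6 are the two carbons of the substituted double bond of the reactant, and neither carries a hydrogen. The ester is joined to C2 through its carbonyl carbon, and its other oxygen bears a methyl group. The aryl ring is joined to C6 through the ring carbon opposite the cyano group. Next to these two stand the bridgeheads: C1 is bonded to C6, and C9 is bonded to C2. Each bridgehead carries one hydrogen and is bonded to the ring oxygen, which links C1 to C9. A further link between the bridgeheads is the unsubstituted pair C4 and C5, joined by a double bond, with one hydrogen on each; C4 is bonded to C1, and C5 is bonded to C9. The carbon skeleton of the reactant is a six-membered ring, and the oxygen spans it. Two bonds break: C1-C4 and C9-C5, the single bonds that tie the unsubstituted pair to the bridgeheads. C4 and C5 leave as the alkyne, each with its hydrogen, and C5-C4 rises to a triple bond. In the ring left behind, C1-C6 rises to a double bond, C2-C9 rises to a double bond, and C6-C2 drops to a single bond. The new ring is a five-membered furan, with the oxygen between C1 and C9, a hydrogen on each of these two, and the ester and aryl groups on its other two carbons. The geometries come from B3LYP-D3(BJ)/def2-SVP; the barriers, electronic energies in the gas phase, count from the reactant at its lowest located minimum. 39.9 kcal/mol at B3LYP-D3(BJ)/def2-SVP, 42.4 kcal/mol at ωB97M-V/def2-TZVP: this step's barrier moves by +2.5 kcal/mol between the two. Of its class 153 steps are computed alike: for them that move has a median of +5.4 kcal/mol, and eight of ten lie between +3.9 kcal/mol and +7.1 kcal/mol: this step lies under the lower end of that span. What to allow for on a next step of this class computed alike: 1.7 kcal/mol around the barrier at B3LYP-D3(BJ)/def2-SVP with the class's median added, as in eight of ten or more of these steps. This step's own sum, 45.3 kcal/mol, misses its barrier at ωB97M-V/def2-TZVP by 2.9 kcal/mol: more than the allowance.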